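`CC(=O)[C:1](=[CH2:4])[CH2:3][S:6][C:9]#[N:5]`

Six atoms make up the ring in which the bonds change at the transition state: C3, S6, C9, N5, C4 and C1. The reaction as drawn is `CC(=O)[C:1](=[CH2:4])[CH2:3][S:6][C:9]#[N:5]>>CC(=O)[C:1]([CH2:4][N:5]=[C:9]=[S:6])=[CH2:3]`. On the left, C3 carries the sulfur of the thiocyanate group, and C1 joins C3 to the methylene end C4. The acetyl group on C1 stands outside the ring. N5-C4 forms and S6-C3 breaks. C3-C1 rises to a double bond, C1-C4 drops to a single bond, and C9-S6 rises to a double bond, while N5-C9 goes from the triple bond on the left to the double bond on the right. Sulfur thus leaves one end of the three-carbon unit and nitrogen arrives at the other.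

The step drawn here, read from left to right, is a [3,3]-sigmatropic rearrangement of an allylic cyanate or thiocyanate to an isocyanate or isothiocyanate.

The drawing leaves several questions open. How high is the barrier of this saddle point? How far does that number move with the kind of energy, with the level of theory and with the medium? Where does the step lead?

A height needs a convention: unless something else is named, an energy here is an electronic energy at ωB97M-V/def2-TZVP on geometries from B3LYP-D3(BJ)/def2-SVP in the gas phase, and a barrier is counted from the reactant at its lowest located minimum. On that convention the calculation places the saddle point at a 27.5 kcal/mol barrier in electronic energy above the reactant at its lowest located minimum at ωB97M-V/def2-TZVP//B3LYP-D3(BJ)/def2-SVP in the gas phase.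

Zero-point energy is the vibrational energy that a molecule retains even in its lowest vibrational state. With this term included, the step has a 27.0 kcal/mol barrier in electronic energy with zero-point energy above the reactant at its lowest located minimum at ωB97M-V/def2-TZVP//B3LYP-D3(BJ)/def2-SVP in the gas phase. Enthalpy is the next kind, with a 26.5 kcal/mol barrier in enthalpy above the reactant at its lowest located minimum at ωB97M-V/def2-TZVP//B3LYP-D3(BJ)/def2-SVP in the gas phase. Free energy then brings a 28.2 kcal/mol barrier in free energy (harmonic, 1 atm) above the reactant at its lowest located minimum at ωB97M-V/def2-TZVP//B3LYP-D3(BJ)/def2-SVP in the gas phase. A separate treatment of the low modes brings a 27.8 kcal/mol barrier in free energy (low modes after Grimme, 1 atm) above the reactant at its lowest located minimum at ωB97M-V/def2-TZVP//B3LYP-D3(BJ)/def2-SVP in the gas phase. The change of standard state comes next, with a 28.2 kcal/mol barrier in free energy (harmonic, 1 M) above the reactant at its lowest located minimum at ωB97M-V/def2-TZVP//B3LYP-D3(BJ)/def2-SVP in the gas phase. Beside it stands a 27.8 kcal/mol barrier in free energy (low modes after Grimme, 1 M) above the reactant at its lowest located minimum at ωB97M-V/def2-TZVP//B3LYP-D3(BJ)/def2-SVP in the gas phase.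

The structures can also stay fixed while the method changes. On those same geometries, the barrier in electronic energy above the reactant at its lowest located minimum in the gas phase, always with the saddle point and the minima on both sides as optimised at B3LYP-D3(BJ)/def2-SVP, comes to 19.4 kcal/mol at B3LYP-D3(BJ)/def2-SVP, 25.9 kcal/mol at M06-2X/6-311+G(d,p), 26.7 kcal/mol at M06-2X/def2-TZVP, 26.5 kcal/mol at ωB97X-D/6-311+G(d,p) and 27.5 kcal/mol at ωB97M-V/def2-TZVP. Three of these values also come as shifts. For the first, in electronic energy in the gas phase, the change from B3LYP-D3(BJ)/def2-SVP to M06-2X/6-311+G(d,p)//B3LYP-D3(BJ)/def2-SVP raises the barrier, counted from the reactant at its lowest located minimum, by 6.5 kcal/mol. For the second, in electronic energy in the gas phase, the change from B3LYP-D3(BJ)/def2-SVP to M06-2X/def2-TZVP//B3LYP-D3(BJ)/def2-SVP raises the barrier, counted from the reactant at its lowest located minimum, by 7.3 kcal/mol. For the third, in electronic energy in the gas phase, the change from B3LYP-D3(BJ)/def2-SVP to ωB97X-D/6-311+G(d,p)//B3LYP-D3(BJ)/def2-SVP raises the barrier, counted from the reactant at its lowest located minimum, by 7.1 kcal/mol.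

The medium comes last, with two continuum models for each of two solvents. For the first solvent, going from the gas phase to a conductor-like polarizable continuum model of acetonitrile at B3LYP-D3(BJ)/def2-SVP, in electronic energy, moves the barrier, counted from the reactant at its lowest located minimum, by 0.6 kcal/mol, which counts as about the same. Its second model gives this: going from the gas phase to the SMD (solvation model based on density) continuum model of acetonitrile at B3LYP-D3(BJ)/def2-SVP, in electronic energy, moves the barrier, counted from the reactant at its lowest located minimum, by 0.6 kcal/mol, which counts as about the same. For the other solvent, going from the gas phase to a conductor-like polarizable continuum model of toluene at B3LYP-D3(BJ)/def2-SVP, in electronic energy, moves the barrier, counted from the reactant at its lowest located minimum, by 0.4 kcal/mol, which counts as about the same. Its second model gives this: going from the gas phase to the SMD (solvation model based on density) continuum model of toluene at B3LYP-D3(BJ)/def2-SVP, in electronic energy, moves the barrier, counted from the reactant at its lowest located minimum, by 0.6 kcal/mol, which counts as about the same.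

The step carries a reaction energy of -8.5 kcal/mol in electronic energy between the minima at the two ends of the path at B3LYP-D3(BJ)/def2-SVP in the gas phase. It also carries a reaction energy of -0.1 kcal/mol in electronic energy between the minima at the two ends of the path at ωB97M-V/def2-TZVP//B3LYP-D3(BJ)/def2-SVP in the gas phase.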